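`CC1(C)[CH:4]=[CH:2][CH:5]=[CH:8]1.CCOC(=O)[C:3]#[CH:7]`

The ring to keep in view has six atoms: C4, C2, C5 and C8 from the cyclic partner, C3 and C7 from the alkyne. Here is the step as drawn: `CC1(C)[CH:4]=[CH:2][CH:5]=[CH:8]1.CCOC(=O)[C:3]#[CH:7]>>CCOC(=O)[C:3]1=[CH:7][C@@H:4]2C(C)(C)[C@H:8]1[CH:5]=[CH:2]2`. C4 and C8 are the ends of the diene, and both are bonded to the ring carbon with the two methyl groups. C3 carries the ester group and C7 carries a hydrogen. Two bonds form, C4-C7 and C8-C3. C4-C2 and C5-C8 each drop to a single bond, and C2-C5 rises to a double bond. C7-C3 is drawn triple on the left of the arrow and double on the right. In the product the carbon with the two methyl groups bridges C4 and C8.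

The step drawn here, read from left to right, is a Diels-Alder reaction with an alkyne as the dienophile. Turning an acyl group about its bond to the alkyne carbon can give more than one saddle point, and only one of them is given here, so its barrier is not shown to be the lowest; in a check of twelve reactions of ester and ketone alkynes (b3lyp-d3bj with def2-svp, three starts each, one group turned) two or three were found, the next about as high as the lowest on ten.

One saddle point, then, but how many barriers can be quoted for it? Which number goes with which kind of energy? How far does the number move when the level changes and the geometry stays? And where does the step end up?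

For everything below, the level is ωB97M-V/def2-TZVP//B3LYP-D3(BJ)/def2-SVP in the gas phase, the energies are given in electronic energy and a barrier is counted from the separated molecules, unless something else is named. The bare number for the climb is a barrier of 18.1 kcal/mol above the separated molecules, in electronic energy at ωB97M-V/def2-TZVP//B3LYP-D3(BJ)/def2-SVP in the gas phase. Next comes a barrier of 19.1 kcal/mol above the separated molecules, in electronic energy with zero-point energy at ωB97M-V/def2-TZVP//B3LYP-D3(BJ)/def2-SVP in the gas phase. After that stands a barrier of 18.6 kcal/mol above the separated molecules, in enthalpy at ωB97M-V/def2-TZVP//B3LYP-D3(BJ)/def2-SVP in the gas phase.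

What comes next is the quantity that enters a rate constant: the height of the saddle point with the thermal terms and the standard state counted in. The harmonic treatment comes out as a barrier of 31.4 kcal/mol above the separated molecules, in free energy (harmonic, 1 atm) at ωB97M-V/def2-TZVP//B3LYP-D3(BJ)/def2-SVP in the gas phase. A different handling of the low modes arrives at a barrier of 32.4 kcal/mol above the separated molecules, in free energy (low modes after Grimme, 1 atm) at ωB97M-V/def2-TZVP//B3LYP-D3(BJ)/def2-SVP in the gas phase. Moving to the other standard state brings a barrier of 29.5 kcal/mol above the separated molecules, in free energy (harmonic, 1 M) at ωB97M-V/def2-TZVP//B3LYP-D3(BJ)/def2-SVP in the gas phase. The same move with the low modes handled differently brings a barrier of 30.5 kcal/mol above the separated molecules, in free energy (low modes after Grimme, 1 M) at ωB97M-V/def2-TZVP//B3LYP-D3(BJ)/def2-SVP in the gas phase.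

Now the level, with the geometries kept. Keeping the structures of the saddle point and of the minima on both sides as B3LYP-D3(BJ)/def2-SVP gave them, the barrier in electronic energy above the separated molecules in the gas phase is 11.4 kcal/mol at B3LYP-D3(BJ)/def2-SVP, 10.3 kcal/mol at B3LYP-D3(BJ)/6-31G(d), 8.9 kcal/mol at PBE0-D3(BJ)/def2-SVP, 19.6 kcal/mol at ωB97X-D/def2-TZVP and 18.1 kcal/mol at ωB97M-V/def2-TZVP. Measured against the level of the geometry, in electronic energy in the gas phase, the change from B3LYP-D3(BJ)/def2-SVP to B3LYP-D3(BJ)/6-31G(d)//B3LYP-D3(BJ)/def2-SVP lowers the barrier, counted from the separated molecules, by 1.1 kcal/mol. Likewise, in electronic energy in the gas phase, the change from B3LYP-D3(BJ)/def2-SVP to PBE0-D3(BJ)/def2-SVP//B3LYP-D3(BJ)/def2-SVP lowers the barrier, counted from the separated molecules, by 2.5 kcal/mol. On the other side, in electronic energy in the gas phase, the change from B3LYP-D3(BJ)/def2-SVP to ωB97X-D/def2-TZVP//B3LYP-D3(BJ)/def2-SVP raises the barrier, counted from the separated molecules, by 8.2 kcal/mol.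

Last, the end of the step. The step shows a -37.7 kcal/mol reaction energy between the minima at the two ends of the path, in electronic energy at ωB97M-V/def2-TZVP//B3LYP-D3(BJ)/def2-SVP in the gas phase. The calculation also finds a -36.2 kcal/mol reaction energy between the minima at the two ends of the path, in electronic energy at B3LYP-D3(BJ)/def2-SVP in the gas phase.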